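What did the forecaster have to go on? It had two drawn reactants, `[H]/[N:5]=[CH:9]\N` and `C[CH2:2][NH:3][NH2:4]`, and two drawn products, `C[CH2:2][CH:9](N)[NH2:5]` and `[H]/[N:4]=[N:3]\[H]`. It also had the list of bonds that change, and nothing with a number in it. From the drawings anyone can read the bookkeeping. C9-C2 forms and N5-H4 forms. C2-N3 breaks and H4-N4 breaks. The reacting atoms close a ring of six atoms at the transition state. How stretched each bond is there, and how high the saddle point stands, cannot be read from a drawing.

The forecaster reasoned that handing a saturated carbon from one atom to another inside such a ring should be costly. It argued that the ring would not allow the carbon to be displaced in a straight line. It thought that the amino group on C9 would make that carbon a poor place for a new bond. It also expected the products to be the costlier side, with a diazene of high energy among them. The forecaster concluded that the barrier should be very high. For the geometry, it expected the transfer of carbon to be the main event, with C2-N3 strongly stretched at the saddle point. The forecaster judged the transfer of hydrogen to be the easy part, and it expected H4 to remain mostly on N4 with that bond only slightly stretched. With one breaking bond pictured as advanced and the other as hardly begun, the forecaster judged that the transition state would be central.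

What must be known before any number is trusted? Whose numbers they are, and of what kind.

The energies are electronic energies at B3LYP-D3/TZVP in the gas phase, each side as the set optimised it, each molecule on its own: the energies and the saddle point come from the RGD1 data set, which assigned the saddle point to this reaction with a trained classifier and reports no path followed from it at a DFT level. Ours are the bond orders (Wiberg, IAO basis) and the IAO charges, at B3LYP-D3(BJ)/def2-SVP on the set's geometries.

The first question is where C2 sits between its old and its new partner. The optimised saddle point has a C2-N3 distance of 2.39 Å at the transition state. On this length, the forecast of 2.20 Å for C2-N3 came out 0.19 Å too short. The distance to the new partner has to be known too, and it appears as a C9-C2 distance of 2.65 Å.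

Next question: where is the hydrogen? The geometry places it with an H4-N4 distance of 1.68 Å. The forecast of 1.06 Å for H4-N4 came out 0.62 Å too short. On the other side of H4 the structure shows an N5-H4 distance of 1.06 Å.

Do lengths alone say how much bonding is left? Bond orders speak to that directly. For the two forming bonds, the bond order of C9-C2 at the transition state, 0.19, is smaller than that of N5-H4, 0.71. For the two breaking bonds, the bond order of C2-N3 at the transition state, 0.35, is larger than that of H4-N4, 0.18. The two bonds that only change their order also carry numbers: the analysis assigns a bond order of 1.63 for N3-N4 at the transition state and a bond order of 1.44 for C9-N5.

How high is the saddle point? The energies yield a barrier above the separate reactants that comes to 73.4 kcal/mol. Against that figure, the blind forecast of 80.0 kcal/mol for the barrier came out 6.6 kcal/mol too high. What lies on the product side? There the balance is a reaction energy that comes to 14.6 kcal/mol. Seen from the products, the same saddle point means a reverse barrier of 58.9 kcal/mol above the separate products.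

One question remains: how far has each bond come, as a share of its whole change? For the two bonds at carbon: C9-C2 has made 20% of its change in bond order at the transition state, and C2-N3 has made 65% of its change in bond order. For the two bonds at hydrogen, N5-H4 has made 76% of its change in bond order, and H4-N4 has made 80% of its change in bond order. On average the four forming and breaking bonds stand at 60% of their change in bond order. As to where that places the saddle point, the blind forecast that the transition state would be central does not hold: the saddle point is late. A second calculation, at the more reliable ωB97M-V/def2-TZVP//B3LYP-D3(BJ)/def2-SVP and with each molecule at its lowest located minimum, gives this step a forward barrier of 83.6 kcal/mol.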